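Student: How far does the barrier of a step like this one differ between two kinds of calculation on the same geometries, and what should I allow for on the next step of its kind?

Tutor: Start with what sits on the reacting atoms in `C/[CH:1]=[CH:7]/O.C[NH:4][CH:9]=O>>C[C@H:1]([CH:9]=O)[C@H:7](O)[NH:4]C`: C1 bears a methyl group, C7 a hydroxyl group, N4 a methyl group, and C9 a doubly bonded oxygen. Sorted by what happens to the bonds, this step stands with steps that start from two molecules, from a public data set, recomputed alike, in which likewise a carbon-carbon bond forms, a carbon-nitrogen bond forms, a carbon-nitrogen bond breaks and a carbon-carbon double bond becomes a single bond. The class takes in which changing bonds share an atom and leaves out all else in a structure; in size the members go up to 10 non-hydrogen atoms. One partner is the enol of propanal, with the carbon-carbon double bond between C1 and C7 drawn trans. The other is the formamide of methylamine, with N4 and C9 joined by the amide bond. C9-C1 forms, joining the formyl carbon to the carbon that bears the methyl group. N4-C7 forms, joining the nitrogen to the carbon that bears the hydroxyl group. In the same step N4-C9 breaks and C7-C1 drops to a single bond. At the saddle point C1, C7, N4 and C9 make up a ring of four atoms. The product is an open chain with an aldehyde end: C1 now bears the formyl group, C7 bears both the hydroxyl group and the methylamino group, and each of the two is drawn as a stereocentre of set configuration. The geometries come from B3LYP-D3(BJ)/def2-SVP; the barriers, electronic energies in the gas phase, count from the separated molecules. From B3LYP-D3(BJ)/def2-SVP to ωB97M-V/def2-TZVP this step's barrier goes from 46.4 kcal/mol to 49.6 kcal/mol: by +3.2 kcal/mol. Its class, 217 steps computed alike, has a median of +3.7 kcal/mol for that change, with eight of ten from +2.1 kcal/mol to +5.5 kcal/mol: this step lies inside that span. In eight of ten or more of these steps the class's median, added to the barrier at B3LYP-D3(BJ)/def2-SVP, gave the barrier at ωB97M-V/def2-TZVP to within 1.8 kcal/mol: on a next step of the class computed alike allow for that much. This step's own barriers, 46.4 kcal/mol at B3LYP-D3(BJ)/def2-SVP and 49.6 kcal/mol at ωB97M-V/def2-TZVP, differ by 3.2 kcal/mol; the class's median added gives a sum of 50.1 kcal/mol, 0.5 kcal/mol away: within the allowance. This step is itself among the 217 steps counted.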